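`C[C-:4](O)[NH+:2]=[CH2:7].O[CH3:1]`

A methyl group and a hydroxyl group sit on the reacting carbon C4 in the step `C[C-:4](O)[NH+:2]=[CH2:7].O[CH3:1]>>C[C:4](O)([NH:2][CH3:7])[CH2:1]O`. The steps classed with this one are steps that start from two molecules, taken from a public data set and computed anew; they share one pattern of bonds with it: a carbon-carbon bond forms, a carbon-hydrogen bond forms, a carbon-hydrogen bond breaks and a carbon-nitrogen double bond becomes a single bond. The sorting looks at the changing bonds and at which of them share an atom, at nothing beyond in the molecules; the members hold up to 10 non-hydrogen atoms.

What are the two molecules? The one that holds C4 has a formal negative charge on that carbon and a formal positive charge on its neighbour N2. N2 bears one hydrogen and is double-bonded to C7, a methylene end. The other molecule is methanol, whose carbon C1 bears the hydroxyl group and three hydrogens, H1 among them.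

Which bonds change? C4-C1 forms and joins the two molecules carbon to carbon. C1-H1 breaks and C7-H1 forms, so this hydrogen passes from the methanol carbon to the methylene end.

What is new in the product? In `[CH3:7][NH:2][C:4](C)(O)[CH2:1]O`, C4 has four neighbours: the methyl group, the hydroxyl group, N2 and the hydroxymethyl group built on C1. C7 is now a methyl group on N2, and N2 stands neutral with its one hydrogen. Neither formal charge of the drawing remains.

Counted from the separated molecules: electronic energies, gas phase, geometries from B3LYP-D3(BJ)/def2-SVP throughout. At B3LYP-D3(BJ)/def2-SVP this step's barrier is 15.0 kcal/mol, at ωB97M-V/def2-TZVP 18.9 kcal/mol: a move by +3.9 kcal/mol. The class's own record, 78 steps computed alike: a median move of +3.1 kcal/mol, eight of ten from +1.0 kcal/mol to +6.3 kcal/mol: this step lies inside that span. The class moves by +3.1 kcal/mol in the median, by less than its allowance; on a single step the median may help or not; the barrier at ωB97M-V/def2-TZVP of a next step computed alike is estimated by its barrier at B3LYP-D3(BJ)/def2-SVP with the class's median added, give or take 3.2 kcal/mol: the sum lay that near in eight of ten or more of the steps counted. If nothing is added, this step's barrier at B3LYP-D3(BJ)/def2-SVP is 3.9 kcal/mol off the one at ωB97M-V/def2-TZVP; the sum with the median, 18.1 kcal/mol, is 0.8 kcal/mol off, within the allowance. The 78 steps counted include this step.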